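On the page stands one step: `[H]/N=[C:6]1/C(C)O/[C:3](=[CH:5]\C)[CH2:9]1>>[H]/N=[C:6]1/C(C)O[C:3](=[CH2:9])[CH:5]1C`. The forecaster pictured the imine carbon C6 sliding from one end of a three-carbon allyl unit to the other.

The drawn structures fix what has to change. On the left is a five-membered ring of C6, a carbon bearing a methyl group, the ring oxygen, C3 and C9. C6 carries the imine, and C3 carries an exocyclic double bond to C5, which bears the second methyl group. On the right, the ring is again five-membered, with C5 in the place of C9. C5 brings its methyl group into the ring, where it stands between C6 and C3, and C9 is now an exocyclic methylene on C3. The oxygen stays bonded to C3 on both sides, and neither structure carries a formal charge. So C9-C6 breaks, C6-C5 forms, C3-C5 drops to a single bond and C9-C3 rises to a double bond.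

The forecaster judged such a concerted carbon shift to be intrinsically difficult. The migrating carbon would have to slide over the allyl unit and keep partial bonding to both termini. The five-membered ring would make that bridging arrangement awkward to reach. The forecaster thought the imine on C6 and the oxygen on C3 could offer some help. The transition state was still expected to hold a pair of bonds partly broken and partly formed, and the barrier was expected to stand above those of ordinary pericyclic steps. The forecaster reasoned that the two ends of the step were much alike. That likeness should give two partial bonds of comparable length and a transition state central on the path.

In the calculation, the reacting atoms C6, C5, C3 and C9 form a ring of four atoms at the transition state. That saddle point has a single imaginary frequency of 816i cm-1.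

How high is the climb to it? One convention comes first: unless something else is named, an energy here is an electronic energy at ωB97M-V/def2-TZVP on geometries from B3LYP-D3(BJ)/def2-SVP in the gas phase, and a barrier is counted from the minimum at the reactant end of the path. With the saddle point and the minima on both sides kept as optimised at B3LYP-D3(BJ)/def2-SVP, the barrier in electronic energy above the minimum at the reactant end of the path in the gas phase comes to 90.5 kcal/mol at B3LYP-D3(BJ)/def2-SVP, 92.6 kcal/mol at M06-2X/def2-TZVP and 95.1 kcal/mol at ωB97M-V/def2-TZVP. The blind forecast of 42.0 kcal/mol for the barrier in electronic energy above the minimum at the reactant end of the path at ωB97M-V/def2-TZVP//B3LYP-D3(BJ)/def2-SVP in the gas phase lies 53.1 kcal/mol under the calculated value. Between the two ends of the step lies a reaction energy of -0.7 kcal/mol in electronic energy between the minima at the two ends of the path at ωB97M-V/def2-TZVP//B3LYP-D3(BJ)/def2-SVP in the gas phase.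

Now the two bonds themselves. Take C6-C5, the new bond, where the product has a C6-C5 distance of 1.52 Å at the product end of the path. On the way there comes a C6-C5 distance of 2.25 Å at the transition state. The forecast of 2.25 Å for C6-C5 is exactly the calculated value and counts as a hit. The bond that breaks opens the path with a C9-C6 distance of 1.52 Å at the reactant end of the path. Next comes a C9-C6 distance of 2.23 Å at the transition state. The forecast of 2.20 Å for C9-C6 is 0.03 Å shorter than the calculated value and counts as a hit. C6-C5 at the transition state, 2.25 Å, and C9-C6, 2.23 Å, are about the same.

How far has each bond come at that geometry? A second convention applies here: bond orders are Wiberg bond orders in the IAO basis and charges are IAO charges, at B3LYP-D3(BJ)/def2-SVP. The forming bond carries a C6-C5 bond order of 0.29 at the transition state, and the breaking bond carries a C9-C6 bond order of 0.30. On either side of C3 the calculation has a C9-C3 bond order of 1.26 and a C3-C5 bond order of 1.26. The migrating carbon appears as C6 with a charge of 0.18 e at the reactant end of the path and as C6 with a charge of 0.24 e at the transition state. The methylene end appears as C9 with a charge of -0.31 e at the reactant end of the path and as C9 with a charge of -0.43 e at the transition state. The methyl-bearing end appears as C5 with a charge of -0.21 e at the reactant end of the path and as C5 with a charge of -0.24 e at the transition state.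

In the motion across the saddle, C6-C5 makes up 45% of the stretching of the two forming and breaking bonds in the imaginary mode, and C9-C6 makes up 55% of the stretching of the two forming and breaking bonds in the imaginary mode. The path has a single stage. Along the path C9-C6 changes before C6-C5. C6-C5 has made 29% of its change in bond order at the transition state, and C9-C6 has made 71% of its change in bond order. At the transition state, C6-C5 is less advanced than C9-C6. The two forming and breaking bonds have made 50% of their change in bond order on average at the transition state. The blind forecast that the transition state would be central holds: the transition state is central.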